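`Fc1cccc([C:4]#[N+:2][N-:9][C:3](c2ccccc2)=[O:1])c1`

At the reactant end of the path the molecule is an open chain. C4 carries a benzene ring with fluorine in the meta position and a triple bond to N2. N2 is joined to N9, N9 to C3, and C3 bears a phenyl group and a double bond to O1. N2 carries the formal positive charge and N9 the negative one. Read along the chain, O1 and C4 stand at the two ends of the sequence O1, C3, N9, N2, C4. The reaction as drawn is `Fc1cccc([C:4]#[N+:2][N-:9][C:3](c2ccccc2)=[O:1])c1>>Fc1cccc(-[c:4]2[o:1][c:3](-c3ccccc3)[n:9][n:2]2)c1`. As drawn, from left to right, this step is a ring closure of an N-acyl nitrile imine to a 1,3,4-oxadiazole.

The drawn product holds a five-membered ring. C4-O1 is the new bond that closes it, joining the oxygen of the carbonyl group to the carbon that carries the fluorinated ring. In the same step C3-O1 drops to a single bond and N9-C3 rises to a double bond. C4-N2 is triple on the left of the arrow and a ring bond on the right. The fluorinated ring stays on C4 and the phenyl group stays on C3, and reactant and product are isomers. The formal charges on N2 and N9 are gone in the drawn product.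

To put numbers on this path, the level is B3LYP-D3(BJ)/def2-SVP in the gas phase and the energies are given in electronic energy, unless something else is named; a barrier is counted from the minimum at the reactant end of the path. For the bonds, the bond orders are of Wiberg's kind, in the IAO basis.

How far apart do C4 and O1 stand on the rising part of the path? 25% into the stretch of the path in which the bonds change, the electronic energy at B3LYP-D3(BJ)/def2-SVP in the gas phase stands at 6.4 kcal/mol above the minimum at the reactant end of the path; C4-O1 is 2.36 Å long (bond order 0.18).

Where does the transition state lie? The transition state lies at 30% of the stretch of the path in which the bonds change. Judged by how far the bond changes have come, the transition state is early. The path has a single stage.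

How high is the barrier? The calculation finds a barrier of 6.5 kcal/mol in electronic energy above the minimum at the reactant end of the path at B3LYP-D3(BJ)/def2-SVP in the gas phase. Beside it stands a barrier of 5.1 kcal/mol in electronic energy above the minimum at the reactant end of the path at ωB97M-V/def2-TZVP//B3LYP-D3(BJ)/def2-SVP in the gas phase.

What does C4-O1 look like on the other side of the transition state? 51% into the stretch of the path in which the bonds change, the electronic energy at B3LYP-D3(BJ)/def2-SVP in the gas phase stands at 4.9 kcal/mol above the minimum at the reactant end of the path; C4-O1 is 2.07 Å long (bond order 0.39).

The point at 51% of that stretch is not the path's end: its energy stands 37.6 kcal/mol above the minimum at the product end of the path. The step comes out with a reaction energy of -32.7 kcal/mol in electronic energy between the minima at the two ends of the path at B3LYP-D3(BJ)/def2-SVP in the gas phase. This step's reaction energy is better taken from ωB97M-V/def2-TZVP, which on the same geometries gives -41.6 kcal/mol.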